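Look at what sits on the reacting atoms in `C/[CH:5]=[CH:3]\[CH2:1][O:8]/[CH:2]=[CH:4]/c1ccc(F)cc1>>C[C@H:5]([CH:3]=[CH2:1])[C@H:4](c1ccc(F)cc1)[CH:2]=[O:8]`. On the left, C5 carries a methyl group and is double-bonded to C3, and C3 joins the methylene carbon C1. C1 sits on the ether oxygen O8. On the other side of O8 stands C2, double-bonded to C4, and C4 carries a para-fluorophenyl ring. On the right, C2 and O8 make an aldehyde group on C4, while C4 keeps its ring and C5 keeps its methyl group. C4-C5 forms and O8-C1 breaks. C2-O8 and C1-C3 each rise to a double bond, while C4-C2 and C3-C5 each drop to a single bond.

The step drawn here, read from left to right, is a Claisen-type [3,3]-sigmatropic rearrangement of an allyl vinyl or allyl aryl ether, sulfide or amine.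

At the transition state the reacting atoms form a ring of six atoms in a boat shape.

From the structures the forecaster reasoned that a boat gives up some favourable orbital overlap. It reasoned that the barrier should therefore sit noticeably above that of a chair. The forecaster argued that the growing carbonyl at C2-O8 would help O8-C1 to break. It concluded that O8-C1 would change earlier along the path than C4-C5. The forecaster judged the transition state to be central overall. It expected a single stage through one transition state, with no intermediate.

Now the calculation. Here the level is B3LYP-D3(BJ)/def2-SVP in the gas phase, energies are told in electronic energy and a barrier is measured from the minimum at the reactant end of the path, save where something else is named. The bond orders are of Wiberg's kind, in the IAO basis and the charges are IAO charges.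

How high is the climb over the saddle point? The climb comes out as a barrier of 36.1 kcal/mol at ωB97M-V/def2-TZVP//B3LYP-D3(BJ)/def2-SVP in the gas phase, in electronic energy, above the minimum at the reactant end of the path. The path itself has a barrier of 29.3 kcal/mol at B3LYP-D3(BJ)/def2-SVP in the gas phase, in electronic energy, above the minimum at the reactant end of the path. The blind forecast of 33.0 kcal/mol for the barrier in electronic energy above the minimum at the reactant end of the path at B3LYP-D3(BJ)/def2-SVP in the gas phase came out 3.7 kcal/mol too high.

Where does the transition state lie? 38% of the stretch of the path in which the bonds change lies before the transition state. The blind forecast that the transition state would be central holds: at the transition state the two forming and breaking bonds stand, on average, at 44% of their change in bond order; under 40% counts as early and over 60% as late, so it is central; the per cent of the stretch measures something else, the place on the way.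

Do C4-C5 and O8-C1 change together or one after the other? O8-C1 is half changed at 29% of the stretch of the path in which the bonds change, and C4-C5 is half changed at 62% of that stretch. The blind forecast that O8-C1 would change before C4-C5 along the path holds: along the path O8-C1 changes before C4-C5. The forecast that the path would run in one stage holds: the path runs in one stage.

Now to C4-C5 and O8-C1 along the path. 51% into the stretch of the path in which the bonds change, the electronic energy at B3LYP-D3(BJ)/def2-SVP in the gas phase stands at 27.8 kcal/mol above the minimum at the reactant end of the path; C4-C5 is 2.39 Å long (bond order 0.35), O8-C1 is 2.22 Å long (0.19). Then C4-C5 again, with O8-C1 beside it. 97% into that stretch the energy stands at 6.0 kcal/mol; C4-C5 is 1.73 Å long (bond order 0.85), O8-C1 is 2.58 Å long (0.02).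

The path goes on beyond the point at 97% of that stretch: the energy there is still 15.8 kcal/mol above the minimum at the product end of the path. The whole step carries a -9.8 kcal/mol reaction energy at B3LYP-D3(BJ)/def2-SVP in the gas phase, in electronic energy, between the minima at the two ends of the path.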